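`COC(=O)c1ccc([C:8]([C:3](C)=[CH2:2])=[N+:1]=[N-:7])cc1`

The diazo carbon C8 carries a benzene ring and an alkenyl group, and the terminal nitrogen N7 stands at one end of the chain whose other end is the methylene carbon C2: `COC(=O)c1ccc([C:8]([C:3](C)=[CH2:2])=[N+:1]=[N-:7])cc1>>COC(=O)c1ccc([C:8]2=[C:3](C)[CH2:2][N:7]=[N:1]2)cc1`. As drawn, from left to right, this step is a 1,5-electrocyclisation of a vinyldiazo compound to a 3H-pyrazole. The benzene ring bears a methyl ester group para to C8, and that ester group lies outside the chain of atoms that react. In the reactant, C8 is bonded to N1, to C3 and to the benzene ring. N1 carries the formal positive charge and N7 the formal negative charge. C3, the neighbour of C8 in the alkenyl group, bears a methyl group and is joined by a double bond to C2, which holds two hydrogens. The chain runs from N7 through N1, C8 and C3 to C2, and its two ends are the atoms that meet. The C2-N7 bond forms. C2-C3 drops to a single bond, and C3-C8 rises to a double bond. The product holds a five-membered ring of three carbons and two adjacent nitrogens, and it carries no formal charges. C2 is now a ring methylene group bonded to N7, and N1 is singly bonded to C8. Gas phase, electronic energies, barriers from the reactant at its lowest located minimum; the geometries come from B3LYP-D3(BJ)/def2-SVP. Between B3LYP-D3(BJ)/def2-SVP and B3LYP-D3(BJ)/def2-TZVP this step's barrier moves by +0.2 kcal/mol: from 24.0 kcal/mol to 24.2 kcal/mol. Computed alike, 99 steps of its class show a median move of +0.1 kcal/mol; between -0.5 kcal/mol and +0.4 kcal/mol fall eight of ten moves: this step lies inside that span. The class's median move, +0.1 kcal/mol, is slight, and the allowance is what counts; take the barrier at B3LYP-D3(BJ)/def2-SVP of a next step computed alike and add the median of its class; the barrier at B3LYP-D3(BJ)/def2-TZVP should lie within 0.6 kcal/mol of that: it held in eight of ten or more of these steps. Left as they are, this step's two barriers are 0.2 kcal/mol apart; after the median is added the sum, 24.1 kcal/mol, stands 0.1 kcal/mol away, within the allowance. The 99 steps counted include this step.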